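Notes to self on a fragmentation, starting from what is drawn. The reactant is `[H]/[N:8]=[CH:1]\[CH2:3][CH:9](O)[CH3:4]`. N8 is an imine nitrogen carrying one hydrogen and is double-bonded to C1. C1 is joined to the methylene carbon C3, and C3 to C9. C9 bears the hydroxyl group and the methyl carbon C4, and H4 is one of the methyl hydrogens. Counting round N8, C1, C3, C9, C4 and H4 gives the ring of six atoms that the transition state has.

The products are `O[CH:9]=[CH2:4]` and `[NH2:8][CH:1]=[CH2:3]`. Reading the two sides against each other: N8-H4 forms, C4-H4 breaks, C9-C3 breaks. C9-C4 rises to a double bond, C3-C1 rises to a double bond, and C1-N8 drops to a single bond. The hydroxyl group stays on C9 and the original hydrogen stays on N8.

What would one expect from the structures alone? The forecaster reasoned that all six changes would happen in one continuous motion around the ring, with a single transition state. It reasoned that two sigma bonds have to break in the same event, so the cost should be high. The forecaster thought that the hydroxyl group on C9 would help the developing enol, and that the imine nitrogen would take up hydrogen more readily than an alkene carbon would, so it expected a barrier somewhat under that of an all-hydrocarbon case. On timing, the forecaster pictured H4 about midway between its two partners at the saddle point, and it expected C9-C3 to be stretched there but still bonded. It therefore expected the hydrogen transfer to N8 to run ahead of the carbon-carbon cleavage. The forecaster judged that the transition state would be central.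

Conventions, once: unless something else is named, an energy here is an electronic energy at B3LYP-D3(BJ)/def2-SVP in the gas phase, and a barrier is counted from the minimum at the reactant end of the path. Also, the charges are IAO charges and the bond orders are of Wiberg's kind, in the IAO basis.

Now along the path, from the reactant end. The thing to look at is how the three sigma bonds of the ring stand at a point near the start of the stretch. The calculation gives this much: 25% into the stretch of the path in which the bonds change, the electronic energy at B3LYP-D3(BJ)/def2-SVP in the gas phase stands at 31.1 kcal/mol above the minimum at the reactant end of the path; N8-H4 is 1.89 Å long (bond order 0.06), C4-H4 is 1.11 Å long (0.89), C9-C3 is 2.01 Å long (0.74).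

Where is the top? According to the calculation, the transition state comes at 69% of the stretch of the path in which the bonds change. At that top the calculation finds a 53.9 kcal/mol barrier in electronic energy above the minimum at the reactant end of the path at B3LYP-D3(BJ)/def2-SVP in the gas phase. A single point on the same geometry gives a 61.7 kcal/mol barrier in electronic energy above the minimum at the reactant end of the path at ωB97M-V/def2-TZVP//B3LYP-D3(BJ)/def2-SVP in the gas phase. On the height: the blind forecast of 44.0 kcal/mol for the barrier in electronic energy above the minimum at the reactant end of the path at B3LYP-D3(BJ)/def2-SVP in the gas phase came out 9.9 kcal/mol too low. On where the top sits: the blind forecast that the transition state would be central holds: judged by how far the bond changes have come, the transition state is central.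

What about the two breaking bonds at the top? In the calculation, at the transition state, C9-C3 is further along than C4-H4. On the sequence of the forecaster's two bonds: the blind forecast that N8-H4 would change before C9-C3 along the path has the numbers leaning against it: they put C9-C3 ahead, though not by enough on every measure for a firm call.

Next, look at the product end, where H4 should sit on N8 and the two fragments should be coming apart. The calculation finds that 99% into the stretch of the path in which the bonds change, the electronic energy at B3LYP-D3(BJ)/def2-SVP in the gas phase stands at 37.0 kcal/mol above the minimum at the reactant end of the path; N8-H4 is 1.04 Å long (bond order 0.84), C4-H4 is 1.96 Å long (0.06), C9-C3 is 2.56 Å long (0.06).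

Last question: how many stages does the path have? Here, the blind forecast that the path would run in one stage holds: along the path the bonds change in one stage.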